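Groups first, read straight off the drawn reaction `C=C[C:3]#[N+:6][O-:7].C[C:2](C)=[N:5]CC#N>>C=C[C:3]1=[N:6][O:7][C:2](C)(C)[N:5]1CC#N`. The step drawn here, read from left to right, is a 1,3-dipolar cycloaddition of a nitrile oxide to an imine.

Left partner, `C=C[C:3]#[N+:6][O-:7]`: the reacting chain is C3, N6, O7. C3 is triple-bonded to N6 and carries a vinyl group as its one substituent. N6 bears a formal plus charge and O7, joined to N6 by a single bond, bears a formal minus charge, and the molecule is neutral overall.

Right partner, `C[C:2](C)=[N:5]CC#N`: C2 is double-bonded to N5. C2 carries two methyl groups and no hydrogen. N5 carries a methylene group, and that methylene holds a cyano group. The cyano group stands one carbon away from N5. Neither C2 nor N5 has a formal charge.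

Now the pairing. The carbon end of the chain meets the nitrogen of the partner: C3-N5 forms. The oxygen end of the chain meets the carbon of the partner: O7-C2 forms. Those are the two new bonds, and nothing breaks as drawn. C3-N6 drops to a double bond, and N5-C2 drops to a single bond. At the saddle point the reacting atoms form a ring of five atoms.

The product `C=C[C:3]1=[N:6][O:7][C:2](C)(C)[N:5]1CC#N` holds a new five-membered ring, and the formal charges are gone. C3 now bears the vinyl group and a double bond to N6, C2 bears O7, N5 and its two methyl groups, and N5 bears three single bonds, one of them to the methylene group.

Electronic energies in the gas phase, barriers from the separated molecules; both levels on geometries from B3LYP-D3(BJ)/def2-SVP. This step's barrier reads 4.2 kcal/mol at B3LYP-D3(BJ)/def2-SVP and 8.5 kcal/mol at B3LYP-D3(BJ)/def2-TZVP, a move by +4.3 kcal/mol. That move has a median of +3.1 kcal/mol in its class (57 steps computed alike) and runs from +2.1 kcal/mol to +4.2 kcal/mol in eight of ten: this step lies over the upper end of that span. Add the class's median to a barrier at B3LYP-D3(BJ)/def2-SVP: in eight of ten or more of these steps the sum lay within 1.1 kcal/mol of the barrier at B3LYP-D3(BJ)/def2-TZVP; on a next step of the class allow for as much. This step's own sum, 7.3 kcal/mol, misses its barrier at B3LYP-D3(BJ)/def2-TZVP by 1.2 kcal/mol: more than the allowance; without the median added the miss is 4.3 kcal/mol; this step is one of the 57 steps counted.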